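The question is how high the barrier lies for `[H]/[N:1]=[CH:6]/[CH:7]=[CH:3]/N.C=[CH:9]C>>C=[C:9](C)[CH:3](N)/[CH:7]=[CH:6]\[NH2:1]` and what its transition state looks like.

The forecaster could see the two structures, the bonds that change, the level, the medium and what was asked, and it could see no number of the calculation. Partner A is `C=[CH:9]C`, which bears H9 and C9, and partner B is `[H]/[N:1]=[CH:6]/[CH:7]=[CH:3]/N`, which bears N1, C3, C6 and C7. As drawn, C9 carries H9 and a methyl group and is doubly bonded to a methylene end. C3 carries an amino group and is joined to C7, C7 is joined to C6, and C6 is joined to N1. C3-C9 forms, N1-H9 forms and C9-H9 breaks. N1-C6 drops to a single bond, C3-C7 drops to a single bond, and C7-C6 rises to a double bond. The reacting atoms form a ring of six atoms.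

The forecaster reasoned that the migrating hydrogen sat on a doubly bonded carbon and that this same carbon gained the new carbon-carbon bond. It pictured the step as a concerted addition of a vinylic carbon-hydrogen bond across partner B. The forecaster thought such bonds strong and poorly polarized, so that the hydrogen shift should be costly. The forecaster mistakenly expected the amino group on C3 to raise the electron density at the attacking carbon, though that group enriches C7 and N1 rather than C3, and it also expected the group to help the push of electrons toward N1. It expected the methyl group on C9 to stabilize developing positive character there. These effects should only trim the cost, and the forecaster derived its figure for the barrier from that cost. For the transition state the forecaster pictured a C3-C9 distance typical of a forming bond in a cyclic six-centre transfer. It expected C9-H9 to be stretched. It reasoned that a strong carbon-hydrogen bond and an imine pi bond would be traded for a carbon-carbon sigma bond and a nitrogen-hydrogen bond. That trade should roughly balance in energy, and the forecaster concluded that the transition state should sit centrally on the path.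

Now the calculation, taken in the order of energy, orbitals, geometry and bonds. In the calculation the path has a single stage, and the saddle point carries a single imaginary frequency of 1331i cm-1. C9-H9 makes up 55% of the stretching of the three forming and breaking bonds in the imaginary mode, and N1-H9 makes up 45% of the stretching of the three forming and breaking bonds in the imaginary mode. C3-C9 makes up 1% of the stretching of the three forming and breaking bonds in the imaginary mode.

How high is the climb? What follows is electronic energy at ωB97M-V/def2-TZVP on geometries from B3LYP-D3(BJ)/def2-SVP in the gas phase wherever nothing else is named, with each barrier counted from the separated molecules. Two values describe it. The first is a 31.2 kcal/mol barrier in electronic energy above the separated molecules at B3LYP-D3(BJ)/def2-SVP in the gas phase. The second is a 38.4 kcal/mol barrier in electronic energy above the separated molecules at ωB97M-V/def2-TZVP//B3LYP-D3(BJ)/def2-SVP in the gas phase, and the blind forecast of 50.0 kcal/mol for the barrier in electronic energy above the separated molecules at ωB97M-V/def2-TZVP//B3LYP-D3(BJ)/def2-SVP in the gas phase lies 11.6 kcal/mol over the calculated value.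

Next comes the price paid by each molecule for reaching the saddle point. The electronic distortion energy of partner B at B3LYP-D3(BJ)/def2-SVP in the gas phase, 18.5 kcal/mol, is smaller than that of partner A, 34.7 kcal/mol. Set against this stands an electronic interaction energy of -21.9 kcal/mol between the two distorted partners at the transition state at B3LYP-D3(BJ)/def2-SVP in the gas phase.

The frontier orbitals of the two partners are the next matter. Partner A has the HOMO of partner A at -7.0 eV at B3LYP-D3(BJ)/def2-SVP and the LUMO of partner A at 0.4 eV at B3LYP-D3(BJ)/def2-SVP. Partner B has the HOMO of partner B at -5.4 eV at B3LYP-D3(BJ)/def2-SVP and the LUMO of partner B at -0.4 eV at B3LYP-D3(BJ)/def2-SVP. The gap from the HOMO of partner A to the LUMO of partner B at B3LYP-D3(BJ)/def2-SVP, 6.6 eV, is larger than the gap from the HOMO of partner B to the LUMO of partner A at B3LYP-D3(BJ)/def2-SVP, 5.8 eV.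

The geometry of the saddle point comes after the orbitals. The new carbon-carbon contact shows a C3-C9 distance of 2.25 Å at the transition state, and the forecast of 2.15 Å for C3-C9 is 0.10 Å shorter than the calculated value and counts as a hit. The finished bond has a C3-C9 distance of 1.53 Å at the product end of the path. The carbon-hydrogen bond that breaks begins with a C9-H9 distance of 1.10 Å at the reactant end of the path. Then comes a C9-H9 distance of 1.45 Å at the transition state. The forecast of 1.45 Å for C9-H9 is exactly the calculated value and counts as a hit. The nitrogen-hydrogen bond has an N1-H9 distance of 1.22 Å and then an N1-H9 distance of 1.02 Å at the product end of the path.

The charge on the hydrogen in transit belongs here too, and for that and for the bonds a definition is needed. By bond order is meant the Wiberg bond order in the IAO basis, by charge the IAO charge, at B3LYP-D3(BJ)/def2-SVP. The calculation has H9 with a charge of 0.15 e at the reactant end of the path and H9 with a charge of 0.21 e at the transition state.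

The bonds themselves remain. The bond order of N1-H9 at the transition state, 0.53, is larger than that of C3-C9, 0.33. The bond that breaks keeps a bond order of 0.37 for C9-H9 at the transition state. Three bonds of the chain change order as well. Here the optimised structure has a bond order of 1.43 for N1-C6, a bond order of 1.46 for C7-C6 and a bond order of 1.30 for C3-C7.

The last matter is the position of the saddle point on the path. C3-C9 has made 34% of its change in bond order, and N1-H9 has made 59% of its change in bond order. C9-H9 has made 61% of its change in bond order. At the transition state, C9-H9 and N1-H9 are about equally far along, and along the path C9-H9 and N1-H9 change together. The three forming and breaking bonds have made 51% of their change in bond order on average at the transition state, and the blind forecast that the transition state would be central holds: the saddle point is central.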